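Notes to self on the ring closure of `CO/[CH:5]=[N:3]\C[CH:9]=[O:1]` to `COC1OC2CN21`, forecast against calculation.

The forecaster pictured the step as an intramolecular cycloaddition between the imine double bond and the aldehyde double bond. What can be read off the drawing without any help is this. C5 carries the methoxy group and is doubly bonded to N3. One methylene carbon links N3 to C9, and C9 is the aldehyde carbon, doubly bonded to O1. In the step C9-N3 forms and C5-O1 forms. C9-O1 drops to a single bond, and C5-N3 drops to a single bond. In the drawn product a three-membered ring made of N3, the methylene carbon and C9 shares its C9-N3 edge with a four-membered ring made of C5, O1, C9 and N3.

Now the reasoning toward the guesses. The forecaster reasoned that a fused pair of small rings like this would be costly to build, so the step should run strongly against the energy. From that it inferred that the transition state should look like the product and would lie late on the path. The forecaster argued that a face-to-face union of two double bonds should be electronically disfavoured. It thought that this topology, the closing of a three-membered ring at nitrogen and the cost of the bicyclic product should combine, so the barrier would be very high. On the geometry, the forecaster reasoned that the methoxy group could support positive charge on C5, so the lone pair on N3 would lean onto C9 while O1 would swing toward C5. It therefore expected C9-N3 to be the shorter of the two new contacts at the saddle point, and it expected C5-O1 to be somewhat the longer one. The forecaster assumed that both contacts would be partly made there, since the two rings should close in the same motion.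

On to the numbers, geometry before energy. At the saddle point the reacting atoms form a ring of four atoms. For the nitrogen contact the optimised structure has a C9-N3 distance of 2.04 Å at the transition state, to set beside a C9-N3 distance of 1.48 Å at the product end of the path. The blind forecast of 1.95 Å for C9-N3 at the transition state is 0.09 Å shorter than the calculated value and counts as a hit. For the oxygen contact the same structure shows a C5-O1 distance of 1.56 Å, against a C5-O1 distance of 1.42 Å at the product end of the path. On that length, the blind forecast of 2.05 Å for C5-O1 at the transition state is 0.49 Å longer than the calculated value. The guess that C9-N3 would be the shorter new contact at the saddle point does not hold: C5-O1 is the shorter.

How far have the two new bonds come in terms of bond order? A convention for these notes: by bond order is meant the Wiberg bond order in the IAO basis, by charge the IAO charge, at B3LYP-D3(BJ)/def2-SVP. In the calculation, C9-N3 has covered 42% of the way to its product bond order at the transition state, and C5-O1 has covered 76% of the way to its product bond order. On average the two forming bonds stand at 59% of their change in bond order. As to where the saddle point sits on the path, the blind forecast that the transition state would be late does not hold: the transition state is central.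

Last, the energy. Convention again: unless something else is named, an energy here is an electronic energy at ωB97M-V/def2-TZVP on geometries from B3LYP-D3(BJ)/def2-SVP in the gas phase, and a barrier is counted from the minimum at the reactant end of the path. The closure comes with a 33.8 kcal/mol reaction energy in electronic energy between the minima at the two ends of the path at ωB97M-V/def2-TZVP//B3LYP-D3(BJ)/def2-SVP in the gas phase. The climb to the saddle point comes out as a barrier of 65.0 kcal/mol in electronic energy above the minimum at the reactant end of the path at ωB97M-V/def2-TZVP//B3LYP-D3(BJ)/def2-SVP in the gas phase. The blind forecast of 56.0 kcal/mol for the barrier in electronic energy above the minimum at the reactant end of the path at ωB97M-V/def2-TZVP//B3LYP-D3(BJ)/def2-SVP in the gas phase lies 9.0 kcal/mol under the calculated value.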